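Here is the reaction, and your job is to name the bonds made and broken in it by their atom labels: `C1CC1[N+:5](=[CH2:8])[O-:6].C[C:1]#[C:2]Br>>C[C:1]1=[C:2](Br)[CH2:8][N:5](C2CC2)[O:6]1`. The step drawn here, read from left to right, is a 1,3-dipolar cycloaddition of a nitrone to an alkyne. What has to be made? C8-C2 forms, and O6-C1 forms. What has to be broken? As drawn, no bond breaks outright. C8-N5 drops to a single bond, and C2-C1 drops to a double bond.

Now take the two molecules in turn. What does the nitrone `[CH2:8]=[N+:5]([O-:6])C1CC1` bring? Its central atom, N5, carries a formal positive charge and a cyclopropyl group. N5 is joined by a double bond to C8, a methylene carbon, and by a single bond to O6, which carries a formal negative charge. And the alkyne `C[C:1]#[C:2]Br`? Its triple bond joins C1 and C2. C1 bears a methyl group, and C2 bears a bromine atom.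

Which end meets which? O6 meets C1, the carbon with the methyl group, and C8 meets C2, the carbon with the bromine atom. At the saddle point, the reacting atoms C1, C2, C8, N5 and O6 form a ring of five atoms. You can see that the cyclopropyl group, the methyl group and the bromine atom stay on the atoms that bore them.

What is new in the product `C[C:1]1=[C:2](Br)[CH2:8][N:5](C2CC2)[O:6]1`? It has a five-membered ring, closed by the two new bonds, and that ring holds a carbon-carbon double bond. N5 is now a neutral nitrogen, and the formal charges are gone.

Geometries from B3LYP-D3(BJ)/def2-SVP; on them electronic energies in the gas phase, barriers from the separated molecules. This step's barrier reads 8.0 kcal/mol at B3LYP-D3(BJ)/def2-SVP and 11.6 kcal/mol at B3LYP-D3(BJ)/def2-TZVP, a move by +3.6 kcal/mol. In its class, 194 steps computed alike, the same change comes to +4.6 kcal/mol in the median and to between +3.8 kcal/mol and +5.4 kcal/mol in eight of ten: this step lies under the lower end of that span. For a next step of this class computed alike: add the class's median to the barrier at B3LYP-D3(BJ)/def2-SVP and allow for 0.8 kcal/mol: in eight of ten or more of these steps the sum lay that near the barrier at B3LYP-D3(BJ)/def2-TZVP. This step's own sum, 12.6 kcal/mol, misses its barrier at B3LYP-D3(BJ)/def2-TZVP by 1.0 kcal/mol: more than the allowance; with nothing added the two barriers lie 3.6 kcal/mol apart; this step is one of the 194 steps counted.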